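The forecaster could see the drawing of the reaction and the bonds that change, and it could see no number from any calculation. The reaction as drawn runs `COC(=O)[C:9]1=[C:8](C(F)(F)F)[C@H:11]2[C:3](Cl)=[CH:7][C@@H:4]1[C:6](=O)[O:2]2>>O=[C:6]=[O:2].COC(=O)[c:9]1[cH:4][cH:7][c:3](Cl)[cH:11][c:8]1C(F)(F)F`.

What do the structures say? The reactant `COC(=O)[C:9]1=[C:8](C(F)(F)F)[C@@H:11]2[O:2][C:6](=O)[C@H:4]1[CH:7]=[C:3]2Cl` is bicyclic. Its six-membered carbocycle runs through C9, C8, C11, C3, C7 and C4. C9 carries the ester group and C8 the trifluoromethyl group, and these two atoms share a double bond. C3 carries the chlorine and shares a double bond with C7. A lactone bridge of C6 and O2 spans the ring, with C6 attached to C4 and O2 attached to C11. Two bonds break, C4-C6 and C11-O2, and the bridge leaves as carbon dioxide, `O=C=O`. The ring that stays becomes the benzene ring of `COC(=O)c1ccc(Cl)cc1C(F)(F)F`, with its ester, trifluoromethyl and chlorine substituents in place.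

As drawn, from left to right, this step is a retro-Diels-Alder loss of carbon dioxide from the bicyclic adduct of a 2-pyrone and an alkyne.

How hard should this step be, and what should its transition state look like? The forecaster reasoned that the new benzene ring and the carbon dioxide would pull the same way. It thought the ester group and the trifluoromethyl group would make the ring electron-poor and add some cost to the loss of the bridge. The forecaster judged that the pull should outweigh this cost in its estimate of the barrier. The forecaster expected both bonds to be stretched at the transition state, each short of the lengths of a dissociated fragment. It concluded that the transition state should be central.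

How long are the two breaking bonds at the top of the path? The calculation starts from C4-C6 at 1.55 Å at the reactant end of the path and C11-O2 at 1.45 Å. The optimised transition state then has C4-C6 at 1.79 Å at the transition state. The forecast of 2.20 Å for C4-C6 was 0.41 Å too long. The bond on the oxygen side comes to C11-O2 at 1.89 Å. The forecast of 2.15 Å for C11-O2 was 0.26 Å too long.

What has become of the ring at that point? By bond order is meant the Wiberg bond order in the IAO basis, by charge the IAO charge, at B3LYP-D3(BJ)/def2-SVP. The two bonds drawn double in the reactant ring show a bond order of 1.65 for C7-C3 at the transition state and a bond order of 1.59 for C9-C8. At C4 the ring has a bond order of 1.11 for C4-C7 and a bond order of 1.11 for C4-C9. At C11 it has a bond order of 1.14 for C3-C11 and a bond order of 1.15 for C11-C8. Inside the leaving bridge stands a bond order of 1.41 for O2-C6.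

And how far have the two breaking bonds come? Along the path the bonds change in one stage. The bond order of C11-O2 at the transition state, 0.47, is smaller than that of C4-C6, 0.60. C4-C6 stands at 34% of its change in bond order at the transition state, and C11-O2 stands at 49% of its change in bond order. The two breaking bonds have made 41% of their change in bond order on average. The blind forecast that the transition state would be central holds: the saddle point is central.

What remains is the energy. Energies are given in electronic energy at ωB97M-V/def2-TZVP//B3LYP-D3(BJ)/def2-SVP in the gas phase, unless something else is named, and a barrier is counted from the minimum at the reactant end of the path. The step as a whole comes to a reaction energy of -49.7 kcal/mol in electronic energy between the minima at the two ends of the path at ωB97M-V/def2-TZVP//B3LYP-D3(BJ)/def2-SVP in the gas phase.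

Does a continuum medium move the barrier? Going from the gas phase to the SMD (solvation model based on density) continuum model of toluene at B3LYP-D3(BJ)/def2-SVP, in electronic energy, moves the barrier, counted from the reactant at its lowest located minimum, by 0.3 kcal/mol, which counts as about the same. Going from the gas phase to the SMD (solvation model based on density) continuum model of acetonitrile at B3LYP-D3(BJ)/def2-SVP, in electronic energy, moves the barrier, counted from the reactant at its lowest located minimum, by 0.6 kcal/mol, which counts as about the same.

How high, then, is the barrier itself? The barrier in electronic energy above the minimum at the reactant end of the path in the gas phase, always with the saddle point and the minima on both sides as optimised at B3LYP-D3(BJ)/def2-SVP, comes to 17.1 kcal/mol at B3LYP-D3(BJ)/def2-SVP, 21.9 kcal/mol at M06-2X/6-311+G(d,p), 22.0 kcal/mol at M06-2X/def2-TZVP, 20.8 kcal/mol at PBE0-D3(BJ)/def2-SVP and 21.9 kcal/mol at ωB97M-V/def2-TZVP. The blind forecast of 27.0 kcal/mol for the barrier in electronic energy above the minimum at the reactant end of the path at ωB97M-V/def2-TZVP//B3LYP-D3(BJ)/def2-SVP in the gas phase was 5.1 kcal/mol too high.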